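`O=C[C:7]([CH:9]=[CH2:4])=[CH2:8].Fc1ccc(C[CH:5]=[O:2])cc1`

The group that varies stands on C7 of a butadiene, the atom next to the reacting carbon C8; the other reacting carbon, C4, lies beyond C9. Neither C4 nor C8 carries a group of its own: each is a methylene end, and C9 bears a hydrogen. The partner is the same in all four members, the aldehyde `[O:2]=[CH:5]Cc1ccc(F)cc1`. Its carbonyl carbon C5 bears a hydrogen and a methylene that leads to a benzene ring with fluorine para to that methylene, and its oxygen O2 carries nothing else.

What happens to these atoms? The formyl member, drawn with its labels, is `O=C[C:7]([CH:9]=[CH2:4])=[CH2:8].Fc1ccc(C[CH:5]=[O:2])cc1>>O=C[C:7]1=[CH:9][CH2:4][C@@H:5](Cc2ccc(F)cc2)[O:2][CH2:8]1`. C4-C5 forms and C8-O2 forms in the same step, and at the transition state the reacting atoms form a ring of six atoms. C5-O2 drops to a single bond, C4-C9 drops to a single bond, C7-C8 drops to a single bond, and C9-C7 rises to a double bond. The product is a six-membered ring that holds O2, with the group still on C7.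

Which members belong together as drawn? The other three dienes are `[CH2:4]=[CH:9][C:7](=[CH2:8])C(F)(F)F` for the trifluoromethyl member, `[CH2:4]=[CH:9][C:7](=[CH2:8])Cl` for the chloro member and `[CH2:4]=[CH:9][C:7](=[CH2:8])F` for the fluoro member. The formyl and trifluoromethyl members attach a carbon to C7, and that carbon bears an oxygen in the one case and three fluorines in the other. The chloro and fluoro members attach a halogen directly to C7.

How would the barriers be expected to rank from these drawings alone? The forecaster reasoned that the carbonyl oxygen is the nucleophilic end of the aldehyde and that the reaction should be easiest with an electrophilic C8. It reasoned that a formyl group on C7 would pull electron density out of the diene and would polarize C8 as the acceptor carbon. The forecaster thought that this member should have the lowest barrier. The forecaster expected that the trifluoromethyl group would withdraw by induction alone and would come next. The forecaster judged that the halogens would be mismatched and that their lone pairs would push density onto C8. It expected that this would raise the barrier. The forecaster thought that chlorine would be the poorer donor and that fluorine would give the highest barrier of the four.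

How high are the barriers? All energies from here on share one convention: unless the sentence names something else, read every energy as electronic energy at ωB97M-V/def2-TZVP on geometries from B3LYP-D3(BJ)/def2-SVP in the gas phase and every barrier as measured from the separated molecules. Each member's transition state is the exo one; the endo paths are not compared here. The blind forecast that the barriers would rise in the order the formyl member, the trifluoromethyl member, the chloro member and the fluoro member holds: in rising order of the barrier in electronic energy above the separated molecules at ωB97M-V/def2-TZVP//B3LYP-D3(BJ)/def2-SVP in the gas phase: the formyl member, 20.9 kcal/mol; the trifluoromethyl member, 23.0 kcal/mol; the chloro member, 26.3 kcal/mol; the fluoro member, 28.2 kcal/mol. The series spans a range of 7.3 kcal/mol between the lowest and the highest value of the barrier in electronic energy above the separated molecules at ωB97M-V/def2-TZVP//B3LYP-D3(BJ)/def2-SVP in the gas phase in the series. The energies from the geometry optimisation span a range of 6.9 kcal/mol between the lowest and the highest value of the barrier in electronic energy above the separated molecules at B3LYP-D3(BJ)/def2-SVP in the gas phase in the series.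

What about the energy of the whole reaction? In rising order of the reaction energy in electronic energy between the separate, relaxed molecules of the two sides at ωB97M-V/def2-TZVP//B3LYP-D3(BJ)/def2-SVP in the gas phase: the formyl member, -32.4 kcal/mol; the trifluoromethyl member, -30.9 kcal/mol; the chloro member, -29.1 kcal/mol; the fluoro member, -26.8 kcal/mol. Among the four members, the reaction energy between the separate, relaxed molecules of the two sides rises with the barrier in electronic energy above the separated molecules at ωB97M-V/def2-TZVP//B3LYP-D3(BJ)/def2-SVP in the gas phase.

Next come the two forming bonds at the transition state. The optimised structures place them at 2.11 Å for C4-C5 and 1.96 Å for C8-O2 at the transition state of the formyl member and at 2.09 Å for C4-C5 and 1.99 Å for C8-O2 at the transition state of the trifluoromethyl member. The two halogen structures have 2.06 Å for C4-C5 and 2.02 Å for C8-O2 at the transition state of the chloro member and 2.03 Å for C4-C5 and 2.05 Å for C8-O2 at the transition state of the fluoro member.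

How does the C4-C5 distance go with the barrier? Among the four members, in every pair that differs in both, the lower barrier in electronic energy above the separated molecules at ωB97M-V/def2-TZVP//B3LYP-D3(BJ)/def2-SVP in the gas phase goes with the longer C4-C5 distance at the transition state; in three further pairs the barrier differs though that distance does not.

And the C8-O2 distance at the transition state? Among the four members, in every pair that differs in both, the lower barrier in electronic energy above the separated molecules at ωB97M-V/def2-TZVP//B3LYP-D3(BJ)/def2-SVP in the gas phase goes with the shorter C8-O2 distance at the transition state; in three further pairs the barrier differs though that distance does not.

Bond orders are Wiberg bond orders in the IAO basis, at B3LYP-D3(BJ)/def2-SVP. On that footing, how evenly do the two new bonds change? The formyl member carries a synchronicity of 0.97 at the transition state of the formyl member, and C4-C5 and C8-O2 are about equally far along at the transition state of the formyl member. The other three carry a synchronicity of 0.92 at the transition state of the trifluoromethyl member, a synchronicity of 0.89 at the transition state of the chloro member and a synchronicity of 0.86 at the transition state of the fluoro member.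

How far have the two bonds come at that point? On average the two forming bonds stand at 41% of their change in bond order at the transition state of the formyl member, and on average the two forming bonds stand at 41% of their change in bond order at the transition state of the trifluoromethyl member. On average the two forming bonds stand at 42% of their change in bond order at the transition state of the chloro member, and on average the two forming bonds stand at 43% of their change in bond order at the transition state of the fluoro member. The transition state is central in all four members.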